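`C[C:6](=[CH2:8])[C:2](c1ccc(Cl)cc1)=[N+:5]=[N-:1]`

A para-chlorophenyl ring sits on C2 and a methyl group on C6, the latter right beside one of the atoms that join, in the reaction as drawn: `C[C:6](=[CH2:8])[C:2](c1ccc(Cl)cc1)=[N+:5]=[N-:1]>>C[C:6]1=[C:2](c2ccc(Cl)cc2)[N:5]=[N:1][CH2:8]1`. As drawn, from left to right, this step is a 1,5-electrocyclisation of a vinyldiazo compound to a 3H-pyrazole.

The molecule on the left is an open-chain diazo compound. Its diazo group runs C2, N5, N1, with a formal plus charge on N5 and a formal minus charge on the end nitrogen N1. C2 is joined to C6, and C6 is the inner carbon of an alkene whose outer end is the methylene carbon C8. C8 carries two hydrogens and no other group, and N1 carries neither hydrogen nor carbon. The molecule on the right is a neutral ring compound with five ring atoms, two of them nitrogens side by side. The formal charges of the left side are gone from its drawing. One new bond stands on the product side, C8-N1, and it closes the ring. No pair of bonded atoms comes apart in the drawing. C8-C6 and C2-N5 drop to single bonds, and C6-C2 rises to a double bond. C8 is now a ring methylene with a single bond to each of N1 and C6, and it is the one saturated carbon in the ring.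

Throughout this class one molecule becomes another; both reaction energies are differences between the reactant and the product, each at its lowest located minimum, product side less reactant side; the level is B3LYP-D3(BJ)/def2-SVP in the gas phase, for geometries and harmonic frequencies too; free energies are for ideal gases at 298.15 K, each species at 1 atm. In electronic energy the reaction energy is -10.9 kcal/mol, in free energy -9.2 kcal/mol: this step's correction comes to +1.7 kcal/mol. The entropy term alone comes to +1.2 kcal/mol: as many molecules leave as entered, and what changes is mostly vibration; beside the entropy term stands +0.5 kcal/mol of zero-point energy and thermal enthalpy. Over all 14,077 computed steps in which one molecule becomes another, whatever their class, none larger than 26 non-hydrogen atoms, the correction has a median of 0.0 kcal/mol, and four in five lie between -1.7 kcal/mol and +2.8 kcal/mol; for a step whose class is not counted, that gives: the electronic reaction energy as it stands, margin 2.8 kcal/mol. Set apart as this class, 97 counted steps show a median correction of +1.8 kcal/mol, with +1.0 kcal/mol to +2.4 kcal/mol for four in five; this step lies inside that range. With the class known, add 1.8 kcal/mol to a further step's electronic reaction energy to get the one in free energy, with a margin of 0.8 kcal/mol, that range's farthest reach from its median; the margins told here describe the correction's spread, not the reaction energy's accuracy. Worked on this step, the rule by the count of molecules keeps -10.9 kcal/mol; computed: -9.2 kcal/mol; 1.7 kcal/mol apart, inside the count's margin of 2.8 kcal/mol. Worked with the class's median, -10.9 kcal/mol plus 1.8 kcal/mol comes to -9.1 kcal/mol, 0.1 kcal/mol from the computed -9.2 kcal/mol, inside the class's margin of 0.8 kcal/mol; here the class's rule comes nearer.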